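`C=C1C(=O)O[C@H](C2=C(C)[C@@H](OC)CC2=O)[C@@H]1CC[C:7](C)=[O:5].[IrH+:6]<-1<-2<-3<-4<-5([N:2](CC[NH2:1]1)S(=O)(=O)c1ccc(C)cc1)<-[c]1([c]2(C)[c]5([c]4([c-]13C)C)C)C`

The lactone ring with its exocyclic methylene, the cyclopentenone ring with its methyl and methoxy groups, and the chain of methylene groups that links the lactone ring to C7 stay untouched on both sides of the step. The step reads `C=C1C(=O)O[C@H](C2=C(C)[C@@H](OC)CC2=O)[C@@H]1CC[C:7](C)=[O:5].[IrH+:6]<-1<-2<-3<-4<-5([N:2](CC[NH2:1]1)S(=O)(=O)c1ccc(C)cc1)<-[c]1([c]2(C)[c]5([c]4([c-]13C)C)C)C>>C=C1C(=O)O[C@H](C2=C(C)[C@@H](OC)CC2=O)[C@@H]1CC[C@H:7](C)[OH:5].[Ir+:6]<-1<-2<-3<-45(<-[c]6(C)[c]4([c]1([c-]3([c]26C)C)C)C)[N:2](S(c1ccc(cc1)C)(=O)=O)CC[NH:1]5`. The step is the reduction of a carbonyl group by an iridium hydride and the amine bound beside it. As drawn, C7-H6 and O5-H1 form, and Ir6-H6 and N1-H1 break. The neural network potential OrbMol v2 yielded the geometries and energies. At the start Ir6 holds pentamethylcyclopentadienyl and a tosylated ethylenediamine. Beside those ligands Ir6 carries H6, N1 carries H1, and the ketone at the end of the chain has O5 double-bonded to C7, which also bears a methyl group. The charges drawn on the metal and on its ring cancel, and the complex is neutral. At the start and at the end the two molecules lie together as one complex.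

The forecaster had the drawing, the kind of step, the method and a note on the starting form, and no number. The forecaster took H6 to sit on an electron-rich metal, fed by the methylated ring, and judged that the sulfonyl group on N2 made N1-H1 a good hydrogen-bond donor to O5. From this it pictured a concerted but asynchronous step, with H6 moving to C7 first while H1 stayed mostly on N1, and with proton transfer completing downhill. It saw the acceptor as a plain methyl alkyl ketone, unconjugated and only modestly electrophilic though barely hindered, with the lactone, enone and ether too far from C7 to matter beyond weak contacts. A start that was probably already hydrogen-bonded offered nothing further to lower the barrier, which it placed at a moderate height, above that of an activated carbonyl. For the product it weighed the stabilised amido centre and the new hydrogen bond from O5-H1 to N1 against the lost metal-hydride bond, and it settled on a slightly uphill step. The forecaster reasoned that a weak acceptor and a step near thermoneutral pointed to a saddle point central to slightly late.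

The geometry comes first. Ir6-H6 is 1.59 Å in the reactant form and 1.81 Å at the saddle point. N1-H1 passes from 1.02 Å in the reactant form to 1.23 Å in the transition structure. C7-H6 is 1.28 Å at the saddle point and 1.10 Å in the product form, and O5-H1 is 0.97 Å in the product form. At the transition state the hydride lies nearer to carbon than to the metal but still bridges both, and the proton is on the move. The saddle-point length of O5-H1 is left out, as the method fixes it less well. The forecast of 1.55 Å for C7-H6 at the transition state proved 0.27 Å too long, and on Ir6-H6 at the transition state the forecaster said 1.73 Å, which is 0.08 Å too short. O5-C7 is 1.32 Å at the saddle point, against 1.22 Å in the reactant form and 1.42 Å in the product form. Ir6-N1 stands at 2.09 Å in the transition state, against 2.14 Å in the reactant form and 1.97 Å in the product form. Ir6-N2 runs from 2.14 Å through 2.11 Å in the transition state to 2.03 Å. At the saddle point the angle Ir6-H6-C7 comes to 147°, and at the saddle point the angle N1-H1-O5 comes to 163°.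

The energies complete the answer. OrbMol v2 was fitted to ωB97M-V/def2-TZVPD, and a small network taught at this level on similar steps corrected the electronic energies. Zero-point energy is left out of the electronic energies, and a hydrogen moves in this step. The zero is the first minimum, with gas-phase electronic energy. The step carries a barrier of 21.5 kcal/mol. One conformer and arrangement of the partners was followed, and a lower one is not ruled out. On the barrier the forecaster offered 12.0 kcal/mol, which is 9.5 kcal/mol too low. The second minimum sits 5.6 kcal/mol above the first, and the profile also holds an activation barrier of 15.9 kcal/mol for the way back. On the end minus the start the forecaster gave 3.0 kcal/mol, which is 2.6 kcal/mol too low. Just this step of the cycle was computed.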